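The tert-butoxy member: `CC(C)(C)O/[C:2]([CH:11]=[CH2:10])=[CH:3]/[CH:8]=[CH:9]\[CH3:6]>>CC(C)(C)O[C:2](=[CH:11]/[CH3:10])/[CH:3]=[CH:8]\[CH:9]=[CH2:6]`. The methoxy member: `CO/[C:2]([CH:11]=[CH2:10])=[CH:3]/[CH:8]=[CH:9]\[CH3:6]>>CO[C:2](=[CH:11]/[CH3:10])/[CH:3]=[CH:8]\[CH:9]=[CH2:6]`. Taken from left to right as drawn, the one reaction is a [1,7]-sigmatropic hydrogen shift and so is the other.

The one change between the two structures is the group on C2: the tert-butoxy member carries a tert-butoxy group there, the methoxy member a methoxy group. In each member the left-hand side is an open chain of seven carbons, running from C10 through C11, C2, C3, C8 and C9 to C6. C10 is a methylene end, and C6 is a methyl end that holds H6. The right-hand side is an isomer on the same chain, with a methyl end at C10 that holds H6 and a methylene end at C6. For both members, H6-C10 forms and H6-C6 breaks. C6-C9 rises to a double bond, C8-C3 rises to a double bond, and C2-C11 rises to a double bond. C9-C8 drops to a single bond, C3-C2 drops to a single bond, and C11-C10 drops to a single bond. On each side the changed group stands on C2, which is itself an atom whose bonds change, as an end of both C3-C2 and C2-C11. Along the chain, C2 is two bonds from C10 and four bonds from C6, the two carbons that exchange H6.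

A difference of 1.0 kcal/mol or less is too close to call; above that, the lower reaction energy is the more negative or less positive one; the structures of reactants and products were optimised once, in the gas phase, and both media use them; a reaction energy is, for both members, the difference between the reactant and the product, each at its lowest located minimum, left-hand side subtracted from right-hand side; neither the kind of energy nor the level changes: each number is an electronic reaction energy at B3LYP-D3(BJ)/def2-SVP.

In the gas phase the reaction energy of the tert-butoxy member is 0.9 kcal/mol and that of the methoxy member 2.1 kcal/mol: the tert-butoxy member is lower in reaction energy by 1.2 kcal/mol.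

In a conductor-like polarizable continuum model of acetonitrile the tert-butoxy member shows a reaction energy of 1.4 kcal/mol, the methoxy member one of 2.5 kcal/mol; the tert-butoxy member's reaction energy is the lower of the two, by 1.1 kcal/mol.

Subtracting the tert-butoxy member's reaction energy from the methoxy member's gives the energy of a formal exchange: the methoxy member's reaction forwards, the tert-butoxy member's backwards.

Between the gas phase and the conductor-like model of acetonitrile the shifts in reaction energy are +0.5 kcal/mol for the tert-butoxy member, +0.4 kcal/mol for the methoxy member; the difference between the two changes by 0.1 kcal/mol, from +1.2 kcal/mol to +1.1 kcal/mol.

From 63 reactions of this class 140 pairs were formed and counted: a pair's difference changes by a median of 0.2 kcal/mol, against 0.2 kcal/mol for a reaction energy alone, both as sizes; in eight pairs out of ten the change is 0.6 kcal/mol or less; 90 pairs can be ranked in the gas phase, and in the conductor-like model of acetonitrile the ranking is unchanged in 87, reversed in none and lost, as too close, in 3; that count includes this pair.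

For one more pair from the class, estimate the difference in the conductor-like model of acetonitrile by the one in the gas phase; eight times out of ten the two lie within 0.6 kcal/mol; the lower member stays the lower in 87 of 90 pairs that can be ranked; single reaction energies are shifted no more than differences in this class: 0.2 kcal/mol against 0.2 kcal/mol in the median; whether the continuum model is right in itself, these counts do not say.

This pair's own difference changes by 0.1 kcal/mol between the two settings, within the rule's 0.6 kcal/mol; in the gas phase as in the conductor-like model of acetonitrile, the lower reaction energy belongs to the tert-butoxy member.

How often such an estimate holds was counted on some computed cases of the class; for further cases it may hold less often.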